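Student: How high is the barrier for moving the dimethylamino group in `C/C(N)=N/C(C)N(C)C`, and how does the number depend on the level at which it is evaluated?

Tutor: Let us read the structures before any energy. With labels the reactant is `C/[C:7](N)=[N:2]/[CH:5](C)[N:8](C)C`. C5 carries a hydrogen, a methyl group and the dimethylamino nitrogen N8. N2 links C5 to C7. C7 carries a methyl group and an amino group and is drawn with a double bond to N2. The product is `C[C:7](N)(/[N:2]=[CH:5]/C)[N:8](C)C`. There N8 sits on C7, beside the methyl and the amino group, and the double bond is drawn between N2 and C5.

Now the bookkeeping. N8-C7 forms. C5-N8 breaks. C7-N2 drops to a single bond. C5-N2 rises to a double bond. The dimethylamino group thus moves from one neighbour of N2 to the other neighbour. At the saddle point the reacting atoms C5, N2, C7 and N8 form a ring of four atoms.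

The saddle point and the minima on both sides of it were optimised at B3LYP-D3(BJ)/def2-SVP, and every other level is a single point on those structures. What does the passage through this ring cost? What does each of the other levels give for it? Before any number, the convention: barriers are counted from the minimum at the reactant end of the path; unless something else is named they are given in electronic energy, in the gas phase, at B3LYP-D3(BJ)/def2-SVP.

For the climb itself, keeping the structures of the saddle point and of the minima on both sides as B3LYP-D3(BJ)/def2-SVP gave them, the barrier in electronic energy above the minimum at the reactant end of the path in the gas phase is 58.7 kcal/mol at B3LYP-D3(BJ)/def2-SVP, 61.1 kcal/mol at B3LYP/def2-SVP, 57.6 kcal/mol at M06-2X/def2-TZVP and 56.2 kcal/mol at ωB97M-V/def2-TZVP.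

The reaction energy has a paragraph of its own. The geometry's own level yields a reaction energy in electronic energy between the minima at the two ends of the path at B3LYP-D3(BJ)/def2-SVP in the gas phase that comes to 13.5 kcal/mol. Next stands a reaction energy in electronic energy between the minima at the two ends of the path at B3LYP/def2-SVP//B3LYP-D3(BJ)/def2-SVP in the gas phase that comes to 14.5 kcal/mol. Then comes a reaction energy in electronic energy between the minima at the two ends of the path at M06-2X/def2-TZVP//B3LYP-D3(BJ)/def2-SVP in the gas phase that comes to 13.2 kcal/mol. The fourth value is a reaction energy in electronic energy between the minima at the two ends of the path at ωB97M-V/def2-TZVP//B3LYP-D3(BJ)/def2-SVP in the gas phase that comes to 12.6 kcal/mol.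

Now the shifts of the barrier, in the same order of levels. For the dispersion term, at B3LYP-D3(BJ)/def2-SVP, in electronic energy, the D3(BJ) dispersion term lowers the barrier, counted from the minimum at the reactant end of the path, by 2.4 kcal/mol. Set against B3LYP-D3(BJ)/def2-SVP, M06-2X/def2-TZVP//B3LYP-D3(BJ)/def2-SVP lowers the barrier, counted from the minimum at the reactant end of the path, by 1.1 kcal/mol, both in electronic energy in the gas phase. Set against B3LYP-D3(BJ)/def2-SVP, ωB97M-V/def2-TZVP//B3LYP-D3(BJ)/def2-SVP lowers the barrier, counted from the minimum at the reactant end of the path, by 2.6 kcal/mol, both in electronic energy in the gas phase.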